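Student: Which bonds have to be made and broken in `N#CC[C:3]#[N+:1][S-:8].C/[N:2]=[CH:9]/CCC#N>>C[N:2]1[S:8][N:1]=[C:3](CC#N)[C@@H:9]1CCC#N`, and what does the step come to in the end?

Tutor: The two bonds to make are C3-C9 and S8-N2, and none breaks outright. The step drawn here, read from left to right, is a 1,3-dipolar cycloaddition of a nitrile sulfide to an imine. This way round is one of two ways in which these two partners could add; calculation alone does not settle which way such partners take in an experiment.

The molecule on the left, `N#CC[C:3]#[N+:1][S-:8]`, has C3 triply bonded to N1. N1 carries a formal positive charge and S8 a formal negative charge, and C3 bears a cyanomethyl group. Its partner, `C/[N:2]=[CH:9]/CCC#N`, has a double bond between C9 and N2. A methyl group stands on N2, while C9 bears one hydrogen and a cyanoethyl chain.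

The product side holds one molecule, `C[N:2]1[S:8][N:1]=[C:3](CC#N)[C@@H:9]1CCC#N`, with a five-membered ring. The new bond C3-C9 joins the carbon of the nitrile sulfide to the imine carbon, and the new bond S8-N2 joins its sulfur to the imine nitrogen. C3-N1 drops to a double bond, and C9-N2 drops to a single bond. As drawn, the product carries no formal charge on N1 or S8. C9 is a stereocentre in the product, drawn as one configuration.

A reaction energy here is the product side's energy less the reactant side's, taken between the separate, relaxed molecules of the two sides; the class is one in which two molecules become one; the geometries, the harmonic frequencies and the energies all come from one level, B3LYP-D3(BJ)/def2-SVP in the gas phase; free energies are for ideal gases at 298.15 K, each species at 1 atm. This step's reaction energy: -34.9 kcal/mol in electronic energy, -17.2 kcal/mol in free energy; the correction is +17.7 kcal/mol. Two molecules end as one, so free motion has turned into vibration: the entropy term alone comes to +15.0 kcal/mol; the rest of the correction, +2.7 kcal/mol, is zero-point energy and thermal enthalpy. Class aside, over 22,021 computed steps in which two molecules become one, none larger than 28 non-hydrogen atoms, around a median of +18.1 kcal/mol, four in five of the corrections lie from +16.1 kcal/mol to +19.7 kcal/mol; without a class to go by, the estimate is the electronic reaction energy plus 18.1 kcal/mol, give or take 2.0 kcal/mol. The margin is too narrow for some kinds of joining, though, whose correction is only about 15 kcal/mol. +17.5 kcal/mol is the median correction of 69 counted steps of this one class; four in five of them lie from +15.9 kcal/mol to +18.8 kcal/mol; this step's own correction lies inside that range. The finer rule puts the reaction energy in free energy of a further step of the class at its electronic reaction energy plus 17.5 kcal/mol, margin 1.6 kcal/mol, that range's farthest reach from its median; what the margin covers is the correction's spread, not the error of a reaction energy. On this step, by the count of molecules alone, -34.9 kcal/mol plus 18.1 kcal/mol gives -16.8 kcal/mol, 0.4 kcal/mol from the computed -17.2 kcal/mol: inside the count's margin of 2.0 kcal/mol. By the class's rule the estimate is -34.9 kcal/mol plus 17.5 kcal/mol, or -17.4 kcal/mol: a gap of 0.2 kcal/mol to the computed -17.2 kcal/mol, inside that rule's margin of 1.6 kcal/mol; here the class's rule comes nearer. With the geometries unchanged, a better level, ωB97M-V/def2-TZVP, gives this step an electronic reaction energy of -44.4 kcal/mol.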